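The forecaster pictured a cyclic step on seeing the structures of `C[C:4](=[O:6])[O:9][C@@:3](CO)(c1ccc(-c2ncc(S(=O)(=O)c3ccc(N)nc3)s2)c(Cl)c1)[CH3:5]>>C[C:4]([OH:6])=[O:9].Nc1ccc(S(=O)(=O)c2cnc(-c3ccc([C:3](CO)=[CH2:5])cc3Cl)s2)cn1`. In kind, the step is a loss of acetic acid from an acetate. In the reactant, C3 carries the acetate oxygen O9, a hydroxymethyl group, the methyl carbon C5 and a chlorinated benzene ring. That ring is joined to a thiazole, and a sulfone links the thiazole to an aminopyridine. In the drawn products, O6-H5 forms, while O9-C3 and C5-H5 break. C4-O6 falls to a single bond, C4-O9 turns into a double bond and C3-C5 becomes double.

The forecaster expected a strongly polar transition state. It reasoned that O9-C3 would stretch well ahead of the hydrogen transfer. The forecaster pictured a tight ion pair that hands a proton over internally. A tertiary benzylic C3 should favour that charge separation and should lower the barrier. The forecaster argued that the chlorine and the electron-poor thiazolyl sulfone would weaken this stabilisation of the cation. The hydroxymethyl group was thought to destabilise the cation by inductive withdrawal. Its hydroxyl might make a weak contact with the ester and could assist the departing acetate. The forecaster expected these effects to roughly offset one another. The forecaster reasoned from the electronic barriers of tertiary acetates of this type. It judged that benzylic stabilisation would lower such a barrier and that the withdrawing groups would largely restore it. The cation-like character should make O9-C3 very long at the transition state. The forecaster expected H5 to be in flight with the transfer near its centre.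

Energies and geometries are those of a neural network potential named OrbMol v2. The potential was built to copy ωB97M-V/def2-TZVPD. A small network taught on similar steps at the potential's target DFT level corrected each electronic energy. For what comes next, energies are gas-phase electronic energy, measured from the minimum at the start of the path. The step comes with a 39.6 kcal/mol barrier, and the blind forecast of 40.0 kcal/mol for the barrier lies 0.4 kcal/mol over the calculated value. For the two sides of the step, the computation gives an energy change of 5.1 kcal/mol from one end of the path to the other, where the products lie together as one complex. The path was traced from one initial conformer.

The geometry begins with the reactant, which has O9-C3 at 1.47 Å at the path's reactant end and C5-H5 measuring 1.08 Å at the path's reactant end. At the saddle point, the computed structure shows an O9-C3 length of 2.21 Å at the saddle, and the guess of 2.35 Å for O9-C3 is 0.14 Å longer than the calculated value. The carbon that gives up the hydrogen shows C5-H5 of length 1.24 Å at the saddle point.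

Distances alone leave open how far each bond has changed. In what follows, the Wiberg bond orders were taken from GFN2-xTB. The two bonds that break appear at the transition state with a bond order of 0.20 for O9-C3 in the transition structure and a bond order of 0.55 for C5-H5. The three bonds of the acetate and alkene frameworks show a bond order of 1.44 for C4-O6, a bond order of 1.47 for C4-O9 and a bond order of 1.32 for C3-C5.

The remaining question concerns the bond that forms. In the product, the calculation shows O6-H5 at 0.98 Å in the path's last minimum. At the transition state, this bond shows a bond order of 0.26 for O6-H5 at the saddle. The geometry there has an O6-H5 length of 1.44 Å at the transition state, and the guess of 1.33 Å for O6-H5 is 0.11 Å shorter than the calculated value. By both lengths and bond orders, the transfer of H5 is less advanced than the near-central one that the forecaster expected. The electronic energies contain no zero-point energy, while a hydrogen moves in this step. Not drawn is a hydrogen bond at all three points, from a hydroxyl hydrogen to O9.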